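How high is the barrier when an aromatic ring has to swing past its neighbour? We put our drawings on the board and read each axis before we talk about energy. Both geometries and energies stem from the neural network potential OrbMol v2.

We begin with `C1N(c2c3c(ncn2)[cH:7][c:2]([c:4](c3)Cl)-[c:8]2[c:3]([OH:6])ccc[cH:5]2)CCN(C(C=C)=O)C1`, compound P. Bond C8-C2 joins a pendant benzene ring to the benzene half of a quinazoline, and the pyrimidine half of that core carries a piperazine capped with an acryloyl group, well away from the axis. Of the four atoms beside the axis of compound P, C4 bears a chlorine, C7 bears a hydrogen, C3 bears a hydroxy group and C5 bears a hydrogen. Going through the plane brings C3 of compound P past C7 and C5 past C4.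

Next comes `C1C[c:10]2[c:16]([n:15](nc2CCN1)[CH:9](C)C)-[c:11]1[cH:13]cc(Cl)c[c:12]1Cl`, compound Q. Here C16-C11 joins a dichlorophenyl ring to a pyrazole, and the pyrazole is fused to a saturated azepane ring holding a secondary amine. The second chlorine of the benzene ring sits para to the axis, out of the way of the turn. Of the four atoms beside the axis of compound Q, C12 bears a chlorine, C13 bears a hydrogen, N15 bears a branched alkyl carbon and C10 belongs to a fused ring. Going through the plane brings N15 of compound Q past C13 and C10 past C12.

Last we draw `[c:24]1([cH:22]ccc[c:21]1[Cl:17])-[c:18]1[c:20]([C@H](c2ccc(cc2Cl)Cl)n2ccnc2)cn([cH:19]1)C`, compound R. Bond C24-C18 joins a chlorophenyl ring to a pyrrole whose nitrogen carries a methyl group. The carbon attached to C20 is a stereocentre holding a dichlorophenyl ring and an imidazole. Of the four atoms beside the axis of compound R, C20 bears a branched alkyl carbon, C19 bears a hydrogen, C21 bears a chlorine and C22 bears a hydrogen. In the flat form of compound R C21 lines up with C19, and C22 with C20.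

Each shows the passage of two joined aromatic rings through one plane. We now have the edges of every axis written down, each with its pair of passing partners. How do the barriers rank across the set? We take the molecules in the order we drew them and walk each along its path.

Barriers count from the first minimum, in gas-phase electronic energy. At the top of the first path we write a 12.8 kcal/mol barrier for compound P. One starting conformer of each molecule was followed. We then follow the angle along the path. The twist about C8-C2 of compound P is about 65° before the turn, 2° at the transition state and about 70° after the turn. On the edge where C3 of compound P faces C7, the closest contact at the saddle point is O6···H7 at 1.93 Å. The end minus the start of compound P comes to 0.2 kcal/mol, and the two count as level.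

We move the marker across the board and write down a barrier of 27.3 kcal/mol for compound Q. At the transition state the angle between the two ring planes of compound Q comes to 7°; it is about 75° before the turn and about 65° after the turn. Where N15 of compound Q passes C13, H9···H13 closes to 1.77 Å in the transition structure. The end of compound Q lies at 0.3 kcal/mol against the start, which counts as level.

The final column of the board holds a saddle point 7.3 kcal/mol above the start for compound R. At the saddle point the angle between the two ring planes of compound R comes to 3°; it is about 60° before the turn and about 65° after the turn. Where C21 of compound R passes C19, the nearest approach is Cl17···H19 at 2.40 Å. The end minus the start of compound R comes to 0.2 kcal/mol, and the two count as level.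

The potential was trained to match ωB97M-V in def2-TZVPD. We note that beside the columns and turn to the search itself. A single way over the top was located per molecule, and more may exist. Now we line the columns up side by side. From the lowest barrier to the highest the order is compound R, compound P, compound Q. We write a last line under that ordering. These are different molecules, so a gap in barrier need not come from the axis alone.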